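Today you walk with me along one path, and you begin at its reactant end, where every bond still stands as drawn. The molecule is `[CH2:4]=[CH:2][CH2:6][O:1][CH:9]=[CH2:5]`. Read the chain with me. C4 is doubly bonded to C2, C2 carries the methylene C6, C6 hangs on the oxygen O1, O1 is bonded to C9, and C9 is doubly bonded to the terminal C5. That is a chain of six reacting atoms with a double bond at each end and an oxygen in the middle.

Now look at the product, `[CH2:4]([CH:2]=[CH2:6])[CH2:5][CH:9]=[O:1]`. What has to happen? C5-C4 forms, joining the two ends of the chain. O1-C6 breaks in the middle of it. C9-O1 rises to a double bond, and C6-C2 rises to a double bond. C5-C9 drops to a single bond, and C2-C4 drops to a single bond. Six atoms, six bonds that change, and at the transition state these atoms form a ring of six in the boat shape.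

What is open, then? Where on the path does the transition state lie? How high is it? And do the new carbon-carbon bond and the old carbon-oxygen bond change together, or one after the other? The drawing is silent on all three, so you need the calculation.

Two conventions come next, and then you can move. On the bonds, by bond order is meant the Wiberg bond order in the IAO basis, by charge the IAO charge. On the energies, energies are given in electronic energy at B3LYP-D3(BJ)/def2-SVP in the gas phase, unless something else is named, and a barrier is counted from the minimum at the reactant end of the path.

Stand near the start of the stretch and look at two distances: the gap between the chain ends, and the link from the oxygen to its methylene carbon. The calculation gives that at 3% of the stretch of the path in which the bonds change the electronic energy at B3LYP-D3(BJ)/def2-SVP in the gas phase is 16.8 kcal/mol above the minimum at the reactant end of the path, with C5-C4 at 2.73 Å (bond order 0.03), O1-C6 at 1.51 Å (0.86).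

Where is the top of the path? The calculation finds that the transition state lies at 41% of the stretch of the path in which the bonds change. How high is it? The saddle point stands at a barrier of 31.6 kcal/mol in electronic energy above the minimum at the reactant end of the path at B3LYP-D3(BJ)/def2-SVP in the gas phase. On the same geometry, the second method gives a barrier of 37.3 kcal/mol in electronic energy above the minimum at the reactant end of the path at ωB97M-V/def2-TZVP//B3LYP-D3(BJ)/def2-SVP in the gas phase.

Now go past the top toward the product end, and keep your eye on the same two atom pairs. Ask yourself which of them now looks like a bond and which like a gap. The calculation gives that at 75% of the stretch of the path in which the bonds change the electronic energy at B3LYP-D3(BJ)/def2-SVP in the gas phase is 18.1 kcal/mol above the minimum at the reactant end of the path, with C5-C4 at 2.00 Å (bond order 0.73), O1-C6 at 2.29 Å (0.09).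

That leaves the question of sequence. Does the molecule tie its ends and cut its middle at once, or does one event run in front of the other? Here the calculation finds that along the path O1-C6 changes before C5-C4.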